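How high is the barrier for this ring to lose carbon monoxide, and how far does that number differ from one set of surroundings to another?

The bonds that have to be made and broken come straight from the reaction as drawn: `C[N:4]1[C:8](=[O:10])[C:1](=[O:7])[CH:9]=[C:2]1c1cccc([N+](=O)[O-])c1>>C/[N:4]=[C:2](\c1cccc([N+](=O)[O-])c1)[CH:9]=[C:1]=[O:7].[C-:8]#[O+:10]`. No bond forms between atoms that were apart, and two break: N4-C8 and C8-C1. Both of them end at C8, and that tells you what leaves: C8 with its oxygen O10, as `[C-]#[O+]`, which is carbon monoxide.

Now look at the reactant, `C[N:4]1[C:8](=[O:10])[C:1](=[O:7])[CH:9]=[C:2]1c1cccc([N+](=O)[O-])c1`. It is a five-membered ring of N4, C8, C1, C9 and C2. N4 carries the methyl group, and C2 carries the nitrophenyl ring, with the nitro group meta to the bond to C2. C8 carries O10 and C1 carries O7, so the ring holds two carbonyl groups on neighbouring atoms. C9 carries a hydrogen, and C9-C2 is drawn as a double bond.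

Lift C8 out and the ring is gone. What remains is the open chain `C/[N:4]=[C:2](/[CH:9]=[C:1]=[O:7])c1cccc([N+](=O)[O-])c1`. N4 and C1 each give up a bond to C8, and the chain makes that up in its remaining bonds. N4-C2 rises to a double bond, which gives the imine end of the chain. C9-C2 drops to a single bond. C1-C9 rises to a double bond, which gives the ketene end. C1-O7 is drawn as a double bond on both sides of the arrow. In the departing fragment, C8-O10 rises to a triple bond.

So one molecule goes in, two come out, and one saddle point stands between them. Its height is the number you asked for.

Each number in a solvent rests on single points at the gas-phase geometries, in electronic energy at B3LYP-D3(BJ)/def2-SVP, and is set against the gas phase; the barrier is counted from the minimum at the reactant end of the path; up to 0.5 kcal/mol counts as about the same. The ring opening carries a barrier of 44.7 kcal/mol in the gas phase. In the conductor-like model acetonitrile raises the barrier by 5.3 kcal/mol and toluene raises it by 2.8 kcal/mol. In SMD acetonitrile raises the barrier by 7.0 kcal/mol and toluene raises it by 4.6 kcal/mol. For toluene SMD leaves the barrier 1.8 kcal/mol above the conductor-like model's, the larger of the two gaps between the models. By charge is meant the IAO charge. The labelled atoms are the ring atoms of the reactant, N4, C8, C1, C9 and C2, with the oxygens O7 on C1 and O10 on C8, and the bonds that change at them are N4-C8, C8-C1, N4-C2, C8-O10, C1-C9, C9-C2 and C1-O7. The labelled atoms bear 0.12 e less charge, whatever its sign, at the transition state than at the reactant end of the path. Take 100 steps computed alike whose labelled atoms bear over 0.10 e less charge, signs aside, at the transition state: acetonitrile in the conductor-like model lowers the barrier in 31 of them, leaves it about the same in 35 and raises it in 34; this step is among the 34 with the higher barrier; in SMD acetonitrile raises this step's barrier.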